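What happens in the step `CC(=O)/[CH:4]=[N+:1](/C)[O-:3].C[Se][CH:6]=[CH2:7]>>C[Se][C@@H:6]1[C@@H:4](C(C)=O)[N:1](C)[O:3][CH2:7]1`, and what barrier does the calculation give for it?

The molecule `CC(=O)/[CH:4]=[N+:1](/C)[O-:3]` has an acetyl group and one hydrogen on C4, which is joined by a double bond to N1. N1 also carries a methyl group and O3, with a formal positive charge on N1 and a formal negative charge on O3. In `C[Se][CH:6]=[CH2:7]`, C6 and C7 are the two carbons of a double bond. C6 carries one hydrogen and a selenium atom, which in turn bears a methyl group, while C7 is a bare methylene end.

As drawn, from left to right, this step is a 1,3-dipolar cycloaddition of a nitrone to an alkene.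

Two bonds form. C4-C6 joins the carbon with the acetyl group to the carbon with the selenium atom, and O3-C7 joins the oxygen to the methylene end. C4-N1 drops to a single bond, and C6-C7 drops to a single bond. N1-O3 is drawn single on both sides, and the drawn product has neither formal charge. The acetyl group and the methyl group on selenium take part in none of these changes as drawn.

The product `C[Se][C@H:6]1[CH2:7][O:3][N:1](C)[C@@H:4]1C(C)=O` holds a new five-membered ring of C4, N1, O3, C7 and C6. The acetyl group on C4 and the selenium atom on C6 now stand on neighbouring ring carbons, both of them stereocentres with a defined configuration as drawn.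

Barriers from the separated molecules, in electronic energy, in the gas phase, on geometries optimised at B3LYP-D3(BJ)/def2-SVP. At B3LYP/def2-SVP this step's barrier is 19.8 kcal/mol, at B3LYP-D3(BJ)/def2-SVP 9.6 kcal/mol: a move by -10.2 kcal/mol. For that change the class's median is -8.6 kcal/mol over 299 steps computed alike; eight of ten lie between -10.1 kcal/mol and -7.3 kcal/mol; this step lies under the lower end of that span. Add the class's median to a barrier at B3LYP/def2-SVP: in eight of ten or more of these steps the sum lay within 1.5 kcal/mol of the barrier at B3LYP-D3(BJ)/def2-SVP; on a next step of the class allow for as much. For this step the sum did not come within the allowance: 11.2 kcal/mol, 1.6 kcal/mol from its barrier at B3LYP-D3(BJ)/def2-SVP.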